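In `C1NC([C@@H]2[CH2:9]Oc3c(cccc3O2)O)=NC1.c12C([N:8](C(c1cccc2)=O)[O:5])=O>>c1cc2c(O[CH:9][C@@H](C3=NCCN3)O2)c(O)c1.[OH:5][N:8]1C(c2ccccc2C1=O)=O`, C9-H9 breaks and H9-O5 forms. As drawn, the step is a hydrogen atom transfer to the phthalimide N-oxyl radical. Now the neighbours. The substrate has a six-membered ring with two oxygens, fused to a benzene ring that also bears a hydroxyl group. C9 is a member of that ring. It is bonded to one ring oxygen and to the ring carbon that bears a five-membered ring with two nitrogens. C9 carries two hydrogens, and H9 is one of them. The partner is the phthalimide oxyl. O5 is its oxygen radical, bonded to N8, and N8 stands between two carbonyl groups. On the product side C9 keeps one hydrogen and has an unpaired electron, and O5 holds the former H9.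

I have my questions. What do the two reacting bonds measure at the transition state? What happens to N8-O5? How high does the barrier lie? Where does the step land?

I take the two reference lengths: C9-H9 at 1.09 Å at the path's start and H9-O5 at 1.00 Å in the path's last minimum. Next comes H9-O5 at 1.23 Å and C9-H9 at 1.33 Å at the saddle point. The bond to N8 gets its own check: N8-O5 at 1.25 Å in the path's first minimum, N8-O5 at 1.32 Å at the transition state and N8-O5 at 1.36 Å at the product end.

Now I turn to the energy. Here gas-phase electronic energy is meant, counted from the complex of the two partners. Energies and coordinates were computed with the neural network potential OrbMol v2. The potential imitates ωB97M-V with def2-TZVPD. Every electronic energy includes a correction from a small network taught on related steps at the potential's target DFT level. I commit to the height now: the step faces a 29.4 kcal/mol barrier. One question remains, and the calculation answers it with an 8.7 kcal/mol reaction energy, between the two end minima, with the products together as one complex. The barrier starts from one arrangement and conformer of the partners, and a lower one is not ruled out. Zero-point energy is left out of the electronic energies, and a hydrogen moves in this step. Not drawn is a hydrogen bond at the end, from the former H9 to an imine nitrogen. A hydrogen bond that is not drawn joins a hydroxyl hydrogen that stays on its atom to a carbonyl oxygen (two bonds from N8) at all three points.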